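The bonds to make and break in `c1cc[n:8]cc1.Clc1ccc([C:7](=[O:5])[O:9][OH:2])cc1>>c1cc[n+:8]([O-:2])cc1.Clc1ccc([C:7]([OH:5])=[O:9])cc1` are N8-O2 and H2-O5 on the making side, O2-H2 and O2-O9 on the breaking side. As drawn, from left to right, this step is an oxidation of a pyridine at nitrogen to its N-oxide by a peracid. On the left, `c1cc[n:8]cc1` is pyridine, a six-membered ring with one nitrogen. That nitrogen is N8: it is bonded to two ring carbons and carries no hydrogen and no formal charge. The other reactant, `[O:5]=[C:7]([O:9][OH:2])c1ccc(Cl)cc1`, has a benzene ring with chlorine para to C7, and C7 carries the whole peracid group. C7 is bonded to the ring, double-bonded to O5 and single-bonded to O9. O9 is linked to O2 by the peroxide single bond, and O2 bears H2, the one hydrogen on any oxygen here. O5 and O2 are joined through C7 and O9, so H2 passes between two oxygens of one molecule. On the right, `[O-:2][n+:8]1ccccc1` has the new N8-O2 bond, with a formal positive charge on N8 and a formal negative charge on O2. The other product, `[O:9]=[C:7]([OH:5])c1ccc(Cl)cc1`, is a chlorobenzoic acid with the former H2 on O5. There C7-O5 drops to a single bond, O9-C7 rises to a double bond, and O9 has C7 as its one neighbour. The geometries come from B3LYP-D3(BJ)/def2-SVP; the barriers, electronic energies in the gas phase, count from the separated molecules. From M06-2X/def2-TZVP to ωB97M-V/def2-TZVP this step's barrier goes from 24.0 kcal/mol to 20.1 kcal/mol: by -3.9 kcal/mol. Of its class 58 steps are computed alike: for them that move has a median of -3.8 kcal/mol, and eight of ten lie between -4.0 kcal/mol and -3.6 kcal/mol: this step lies inside that span. For a next step computed alike, put the ωB97M-V/def2-TZVP barrier at the M06-2X/def2-TZVP barrier plus the class's median, allowance 0.2 kcal/mol: among the steps counted the allowance covered eight of ten or more. By themselves this step's two barriers differ by 3.9 kcal/mol; the class's median added gives a sum of 20.2 kcal/mol, 0.1 kcal/mol away: within the allowance. This step is itself among the 58 steps counted.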